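Two small molecules meet in this case, and the groups around their reacting atoms can be read straight from the drawing. The reaction as drawn is `C[CH:1]=[N+:5]=[N-:4].CN(C)C(=O)[C:6]#[N:7]>>CN(C)C(=O)[C:6]1=[N:7][N:4]=[N:5][C@@H:1]1C`. In the diazo compound, C1 is the carbon end of the chain C1, N5, N4, and it carries a methyl group and one hydrogen; N4 is the terminal nitrogen and bears no substituent. In the nitrile, C6 carries the dimethylamide group, and N7 is the terminal nitrogen, also with no substituent.

As drawn, from left to right, this step is a 1,3-dipolar cycloaddition of a diazo compound to a nitrile.

Two bonds form, C1-C6 and N4-N7, and the product carries a five-membered ring made up of C1, C6, N7, N4 and N5. C1-N5 drops to a single bond. C6-N7 is drawn as a triple bond in the nitrile and as a double bond in the product. The methyl group stays on C1 and the dimethylamide group stays on C6, so the two substituents end up on neighbouring ring carbons. The formal charges drawn on N5 and N4 of the diazo compound are gone in the product.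

At the saddle point the reacting atoms form a ring of five atoms. That saddle point and the minima on both sides were optimised at B3LYP-D3(BJ)/def2-SVP, and each other level in this discussion is a single point on those same geometries. How high does the saddle point stand above the separated molecules? How far does that number differ from level to level, with the geometries held as they are? And what does the reaction energy come to? Which level deserves trust for this step is left open here.

The level is B3LYP-D3(BJ)/def2-SVP in the gas phase and the energies are given in electronic energy, unless something else is named; a barrier is counted from the separated molecules.

Four other levels enter the comparison. One of them has a basis set of its own; the remaining three share one basis set and are taken one functional after another. To begin, going from B3LYP-D3(BJ)/def2-SVP to M06-2X/6-31G(d)//B3LYP-D3(BJ)/def2-SVP, in electronic energy in the gas phase, moves the barrier, counted from the separated molecules, by 0.8 kcal/mol, which counts as about the same. Next, going from B3LYP-D3(BJ)/def2-SVP to PBE0-D3(BJ)/def2-TZVP//B3LYP-D3(BJ)/def2-SVP, in electronic energy in the gas phase, raises the barrier, counted from the separated molecules, by 1.3 kcal/mol. Then, going from B3LYP-D3(BJ)/def2-SVP to ωB97M-V/def2-TZVP//B3LYP-D3(BJ)/def2-SVP, in electronic energy in the gas phase, raises the barrier, counted from the separated molecules, by 3.5 kcal/mol. Finally, going from B3LYP-D3(BJ)/def2-SVP to ωB97X-D/def2-TZVP//B3LYP-D3(BJ)/def2-SVP, in electronic energy in the gas phase, raises the barrier, counted from the separated molecules, by 5.8 kcal/mol.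

Those are the shifts; the barriers themselves come next, in the same sequence. In the calculation, the barrier in electronic energy above the separated molecules in the gas phase, always with the saddle point and the minima on both sides as optimised at B3LYP-D3(BJ)/def2-SVP, comes to 7.0 kcal/mol at B3LYP-D3(BJ)/def2-SVP, 7.8 kcal/mol at M06-2X/6-31G(d), 8.3 kcal/mol at PBE0-D3(BJ)/def2-TZVP, 10.5 kcal/mol at ωB97M-V/def2-TZVP and 12.8 kcal/mol at ωB97X-D/def2-TZVP.

The two ends of the step remain to be compared, with the product set against the separate reactants. The series opens with a -17.9 kcal/mol reaction energy in electronic energy between the separate, relaxed molecules of the two sides at B3LYP-D3(BJ)/def2-SVP in the gas phase. It continues with a -23.1 kcal/mol reaction energy in electronic energy between the separate, relaxed molecules of the two sides at M06-2X/6-31G(d)//B3LYP-D3(BJ)/def2-SVP in the gas phase. Then comes a -23.5 kcal/mol reaction energy in electronic energy between the separate, relaxed molecules of the two sides at PBE0-D3(BJ)/def2-TZVP//B3LYP-D3(BJ)/def2-SVP in the gas phase. Beside it stands a -20.9 kcal/mol reaction energy in electronic energy between the separate, relaxed molecules of the two sides at ωB97M-V/def2-TZVP//B3LYP-D3(BJ)/def2-SVP in the gas phase. The series ends with a -18.9 kcal/mol reaction energy in electronic energy between the separate, relaxed molecules of the two sides at ωB97X-D/def2-TZVP//B3LYP-D3(BJ)/def2-SVP in the gas phase.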